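Both paths start from the same two molecules, `N#CC[C:9]#[N+:5][S-:3]` and `CC[C:7](C1CC1)=[O:6]`. What can be read off them with no calculation at all? One is a three-atom dipole: C9 is triply bonded to N5, N5 bears a formal positive charge, and S3 at the other end bears a formal negative charge. C9 also carries a cyanomethyl group. The other is a ketone: C7 is double-bonded to O6 and carries an ethyl group and a cyclopropyl ring. Both paths add the carbonyl bond across the dipole, and each drawn product holds a five-membered ring. In both, O6-C7 drops to a single bond and C9-N5 drops to a double bond.

The shared part ends there. Which atom of the ketone goes to which end of the dipole? Two pairings are drawn. One is the carbon to dipole sulfur path, `N#CC[C:9]#[N+:5][S-:3].CC[C:7](C1CC1)=[O:6]>>CC[C@@:7]1(C2CC2)[S:3][N:5]=[C:9](CC#N)[O:6]1`. Here C7 goes to the dipole sulfur and O6 to the dipole carbon: S3-C7 forms and C9-O6 forms.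

The carbon to dipole carbon path: this way round is one of two ways in which these two partners could add; calculation alone does not settle which way such partners take in an experiment.

Its drawing is `N#CC[C:9]#[N+:5][S-:3].CC[C:7](C1CC1)=[O:6]>>CC[C@@:7]1(C2CC2)[C:9](CC#N)=[N:5][S:3][O:6]1`. Here the pairs are swapped: C9-C7 forms and S3-O6 forms. The drawings leave questions open. What lengths do the forming bonds show at each transition state? What barrier does each path have?

Take the carbon to dipole sulfur path. Length is the plainest thing to ask for, and the optimised structure has 1.90 Å for C9-O6 and 2.71 Å for S3-C7 at the transition state of the carbon to dipole sulfur path. A sceptic wants a second measure beside a length, and the bond orders are of Wiberg's kind, in the IAO basis, at B3LYP-D3(BJ)/def2-SVP. How far has each new bond come on that scale? C9-O6 stands at 32% of its change in bond order at the transition state of the carbon to dipole sulfur path, and S3-C7 stands at 32% of its change in bond order.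

The carbon to dipole carbon path faces the same two checks. Here the calculation finds 1.98 Å for C9-C7 and 2.43 Å for S3-O6 at the transition state of the carbon to dipole carbon path. And the progress of these two bonds? C9-C7 stands at 46% of its change in bond order, and S3-O6 stands at 32% of its change in bond order.

That leaves the height of each barrier. An energy needs its terms stated: the setting, unless another is named: electronic energy, ωB97M-V/def2-TZVP//B3LYP-D3(BJ)/def2-SVP, the gas phase; a barrier is measured from the separated molecules. How high, then, does each path go? From the carbon to dipole carbon path to the carbon to dipole sulfur path the barrier in electronic energy above the separated molecules at ωB97M-V/def2-TZVP//B3LYP-D3(BJ)/def2-SVP in the gas phase goes down by 14.5 kcal/mol, from 19.2 kcal/mol to 4.7 kcal/mol. Of these two, which does the calculation favour? The carbon to dipole sulfur path is favoured over the carbon to dipole carbon path, of the paths computed.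

Four checks remain. Where on each path does the transition state stand? The transition state is early in both paths. Inside the carbon to dipole sulfur path, does either new bond run ahead of the other? At the transition state of the carbon to dipole sulfur path, C9-O6 and S3-C7 are about equally far along. Do the two drawn products differ in energy as well? The reaction energy in electronic energy between the separate, relaxed molecules of the two sides at ωB97M-V/def2-TZVP//B3LYP-D3(BJ)/def2-SVP in the gas phase on the carbon to dipole sulfur path, -42.8 kcal/mol, is lower than that on the carbon to dipole carbon path, -27.7 kcal/mol. A last check sets the barriers at the level of the geometry side by side, and the barrier in electronic energy above the separated molecules at B3LYP-D3(BJ)/def2-SVP in the gas phase on the carbon to dipole carbon path, 15.1 kcal/mol, is higher than that on the carbon to dipole sulfur path, 2.0 kcal/mol.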